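The ring in which the bonds change holds five atoms, and the step that closes it is `Cl[C:2]#[N+:8][O-:5].C=CC(=O)[CH:4]=[CH2:3]>>C=CC(=O)[C@H:4]1[C:2](Cl)=[N:8][O:5][CH2:3]1`. The step drawn here, read from left to right, is a 1,3-dipolar cycloaddition of a nitrile oxide to an alkene.

What are the two molecules on the left? One is `[O-:5][N+:8]#[C:2]Cl`, the nitrile oxide, with a chlorine atom on its carbon C2, a positive formal charge on N8 and a negative one on O5. The other is `C=CC(=O)[CH:4]=[CH2:3]`, a ketone with a vinyl group on each side of its carbonyl carbon. One of these vinyl groups reacts, through its double bond C4-C3: C4 is the carbon attached to the carbonyl group and C3 is the methylene end.

What stands on the right? One molecule, `C=CC(=O)[C@@H]1CON=C1Cl`, with a ring of three carbon atoms, one nitrogen and one oxygen.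

Which bonds are new? Two bonds form: C2-C4 joins the carbon of the nitrile oxide to the alkene carbon that bears the carbonyl group, and O5-C3 joins the oxygen of the nitrile oxide to the methylene end.

Which bonds are gone? No bond breaks as drawn. C2-N8, triple on the left, is a double bond on the right, and C4-C3 drops to a single bond. N8 and O5 carry no formal charge in the product.

What is new at the reacting atoms? On the product side C4 is a stereocentre, drawn as one configuration, and C3 is a ring methylene group.

Each reaction energy is the difference between the separate, relaxed molecules of the two sides: what the product side has, less what the reactant side has; in this class two molecules become one; a single level serves throughout, B3LYP-D3(BJ)/def2-SVP in the gas phase, for geometries and harmonic frequencies too.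

The electronic reaction energy of this step, -51.1 kcal/mol, becomes -47.0 kcal/mol with zero-point energy: the correction amounts to +4.1 kcal/mol.

Every vibration keeps some energy even at absolute zero, its zero-point energy; one molecule made from two has more vibrations than the two had together.

Taking every class together, over 22,029 computed steps in which two molecules become one, none larger than 28 non-hydrogen atoms, the median correction is +4.5 kcal/mol, four in five from +3.4 kcal/mol to +5.6 kcal/mol; where no class is known, add 4.5 kcal/mol to the electronic reaction energy and keep a margin of 1.1 kcal/mol. That count is mostly of cycloadditions, though, and a whole class of any kind can lie outside its margin.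

In this one class 1,539 steps are counted: median correction +3.8 kcal/mol, four fifths of them between +3.0 kcal/mol and +4.6 kcal/mol; this step's own correction lies inside that range.

On a further step of the class the estimate of the reaction energy with zero-point energy is its electronic reaction energy plus 3.8 kcal/mol, give or take 0.8 kcal/mol (how far that range reaches from its median); it is the correction's spread that the margin measures: how accurate the reaction energy is at this level is another matter.

On this step, by the count of molecules alone, -51.1 kcal/mol plus 4.5 kcal/mol gives -46.6 kcal/mol, 0.4 kcal/mol from the computed -47.0 kcal/mol: inside the count's margin of 1.1 kcal/mol.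

With the class known, -51.1 kcal/mol plus 3.8 kcal/mol comes to -47.3 kcal/mol, which leaves 0.3 kcal/mol to the computed -47.0 kcal/mol, inside the class's margin of 0.8 kcal/mol; of the two the class's rule lands nearer.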